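`CO[C:7]1=[N:2][C@H:1](c2ccco2)[CH2:8]1`

Note to self: read the substituents before anything else. C7 carries a methoxy group, joined through its oxygen. C1 carries a furyl group, joined through the furan carbon next to the furan oxygen, and one hydrogen. C8 is a plain methylene: two hydrogens and no substituent. N2 carries nothing beyond its bonds to C7 and C1. The two ends of the breaking bond differ as drawn: C1 holds the furyl group, C8 holds hydrogens alone. C7, with its methoxy group, is the neighbour of both C8 and N2. C1, with its furyl group, is the neighbour of both N2 and C8.

The step as drawn, with labels on the reacting atoms, is `CO[C:7]1=[N:2][C@H:1](c2ccco2)[CH2:8]1>>CO[C:7](/[N:2]=[CH:1]/c1ccco1)=[CH2:8]`. The reactant `COC1=N[C@H](c2ccco2)C1` is a four-membered ring with one nitrogen and three carbons. The product `C=C(/N=C/c1ccco1)OC` is open-chain, with the furan intact on its end carbon.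

As drawn, from left to right, this step is a four-electron ring opening of a 1-azetine.

Now the bookkeeping, bond by bond. Going round the reactant from the methoxy-bearing carbon, the atoms run C7, N2, C1, C8 and back to C7, with the one ring double bond at C7-N2. C8-C1 breaks, and that is the one bond lost outright. No bond forms between atoms that were apart in the reactant. The other three changes are changes of order within the chain that remains. C8-C7 rises to a double bond. N2-C1 rises to a double bond. C7-N2 drops to a single bond.

Reading the product atom by atom, the chain runs C8, C7, N2, C1. C8 keeps its two hydrogens and is now a terminal methylene, double-bonded to C7. C7 still holds the methoxy oxygen and stands between C8 and N2. N2 still stands between C7 and C1. C1 still holds the furyl group and its hydrogen, and is double-bonded to N2. The methoxy group and the furan take part in none of the listed bond changes. C1 is drawn as a stereocentre in the reactant, and the product has no stereocentre.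

A bond's progress is the share made of its change in Wiberg bond order from end to end of the path; the energies, electronic, in the gas phase, at B3LYP-D3(BJ)/def2-SVP, count from the minimum at the reactant end of the path. 27.4 kcal/mol up to the saddle point, -2.4 kcal/mol from end to end of the path. The saddle point has C8-C1 at 2.15 Å (bond order 0.53). The 284 steps of its class, computed alike, have a median of 46% for how far the breaking bond has come at the saddle point, and eight of ten lie between 44% and 50%; here it is 49%: this step lies at the upper edge of that span, within a point of its end. These steps split at their median reaction energy, -6.2 kcal/mol: the more downhill half has its saddle points at a median of 45%, the other half at 47%: in this class the bonds have come less far at the saddle points of the more downhill steps; this step is of the less downhill half. Its class beside two others computed alike, in the order of their median reaction energies; each gives that median and the median of how far the bonds have come at the saddle points: 120 steps of the kind an epoxidation of an alkene by a peracid (the Prilezhaev reaction): -52.6 kcal/mol, 28%; 90 steps of the kind a [3,3]-sigmatropic rearrangement of an allylic imidate to an amide (the Overman type): -19.1 kcal/mol, 45%; this step's own class, 284 steps: -6.2 kcal/mol, 46%. A next step of this step's class has 4 points to allow for around the class's median: eight of ten or more of its steps keep within that; less far the more downhill that next step is. With the geometries unchanged, a better level, ωB97M-V/def2-TZVP, gives this step a barrier of 33.5 kcal/mol and a reaction energy of +5.3 kcal/mol. In electronic energy the path therefore ends above its start, not below. A path's ends need not be the lowest conformers: between the lowest located minima of the two sides, ωB97M-V/def2-TZVP gives an electronic reaction energy of +1.6 kcal/mol. At ωB97M-V/def2-TZVP the median reaction energy for this step's class would be about -1 kcal/mol in place of -6.2 kcal/mol.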